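Notes to self on this step. The forecaster had the structures, the two bonds that break, the level and the medium to go on, and it had no number of the calculation: no energy, no distance, no bond order. What it looked at: `CC(=O)[C:3]1=[CH:10][C@:5]2(Cl)[C:7](=O)[O:8][C@H:6]1[CH:9]=[CH:11]2>>O=[C:7]=[O:8].CC(=O)[c:3]1[cH:6][cH:9][cH:11][c:5](Cl)[cH:10]1`.

As drawn, from left to right, this step is a retro-Diels-Alder loss of carbon dioxide from the bicyclic adduct of a 2-pyrone and an alkyne.

Reading the left side atom by atom, since everything starts there. The left side holds a six-membered carbocycle. It runs C3, C10, C5, C11, C9, C6 and back to C3, with double bonds at C10-C3 and C11-C9. C5 carries the chlorine and C3 carries the acetyl group. C5 and C6 are the bridgeheads, spanned by a link of C7 and O8: C7 is a carbonyl carbon bound to C5, and O8 is bound to C7 and to C6. Two bonds break, C5-C7 and C6-O8. On the right stand carbon dioxide, built from the link and its carbonyl oxygen, and a benzene ring that keeps the acetyl group and the chlorine.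

The forecaster reasoned that a benzene ring and carbon dioxide arising in one event would give a very large driving force. It concluded that the transition state should come early, with both breaking bonds stretched only moderately. The forecaster guessed one distance for C5-C7 and one for C6-O8 at the transition state. The forecaster thought the chlorine on C5 would raise the energy of the bridgehead and slightly lower the barrier. The acetyl group on C3 was expected to stabilize the developing ring and should not hinder the step. On balance it guessed one figure for the barrier.

Now the calculation, point by point. Energies are given in electronic energy with zero-point energy at ωB97M-V/def2-TZVP//B3LYP-D3(BJ)/def2-SVP in the gas phase, unless something else is named, and a barrier is counted from the minimum at the reactant end of the path. The transition state of this step has a single imaginary frequency of 649i cm-1. The path runs in one stage.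

How high is the climb? In the calculation the step has a barrier of 15.8 kcal/mol in electronic energy with zero-point energy above the minimum at the reactant end of the path at ωB97M-V/def2-TZVP//B3LYP-D3(BJ)/def2-SVP in the gas phase. The blind forecast of 28.0 kcal/mol for the barrier in electronic energy with zero-point energy above the minimum at the reactant end of the path at ωB97M-V/def2-TZVP//B3LYP-D3(BJ)/def2-SVP in the gas phase came out 12.2 kcal/mol too high. Taking the step from end to end, the calculation arrives at a reaction energy in electronic energy with zero-point energy between the minima at the two ends of the path at ωB97M-V/def2-TZVP//B3LYP-D3(BJ)/def2-SVP in the gas phase that comes to -54.0 kcal/mol.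

On to the bonds. The bond orders are of Wiberg's kind, in the IAO basis and the charges are IAO charges, at B3LYP-D3(BJ)/def2-SVP. The optimised structure has C5-C7 measuring 1.58 Å at the reactant end of the path and C6-O8 measuring 1.47 Å. The transition state then has C5-C7 measuring 1.85 Å at the transition state. The forecast of 2.08 Å for C5-C7 came out 0.23 Å too long. The carbon-oxygen bond of the bridge comes in with C6-O8 measuring 1.83 Å. The forecast of 2.25 Å for C6-O8 came out 0.42 Å too long. Of the stretching of the two breaking bonds in the imaginary mode, C5-C7 makes up 51%.

What does the bonding look like at that point? The bond order of C5-C7 at the transition state, 0.54, and that of C6-O8, 0.50, are about the same. Inside the departing link the transition state shows a bond order of 1.40 for O8-C7 at the transition state. At C5 the ring shows a bond order of 1.09 for C5-C11 and a bond order of 1.13 for C5-C10. At C6 it shows a bond order of 1.14 for C9-C6 and a bond order of 1.13 for C6-C3. The two ring bonds drawn double have a bond order of 1.73 for C11-C9 and a bond order of 1.61 for C10-C3.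

A quick look at the departing carbon and oxygen: they start with 0.51 e on C7 at the reactant end of the path and -0.33 e on O8. The same two atoms carry 0.53 e on C7 at the transition state and -0.37 e on O8.

How far have the two breaking bonds come? C5-C7 has covered 36% of the way to its product bond order. C6-O8 has covered 44% of the way to its product bond order. On average the two breaking bonds stand at 40% of their change in bond order. The blind forecast that the transition state would be early does not hold: the saddle point is central.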